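`Cc1c([N:7]2[CH2:1][CH2:6][N:5]([c:2]3[nH]c4ccccc4[n:8]3)[CH2:3][CH2:4]2)c(F)cc2c(=O)c(C(=O)O)cn(C3CC3)c12`

I look at N5 first. A benzimidazole sits on it through C2. N7 carries a quinolone ring, with a methyl on one flank of the attachment point and a fluorine on the other. The acid and the cyclopropyl lie out at the far end of that ring system. Here is the whole molecule: `Cc1c([N:7]2[CH2:1][CH2:6][N:5]([c:2]3[nH]c4ccccc4[n:8]3)[CH2:3][CH2:4]2)c(F)cc2c(=O)c(C(=O)O)cn(C3CC3)c12`. The labels C4, C3, N5, C6, C1 and N7 run round the ring that moves. The step is a piperazine ring moving out of its chair. I take every figure from a single method. Energies and structures stem from OrbMol v2, a neural network potential.

The forecaster began with the familiar cost of pushing a chair through a half-chair-like pass, a cost carried mainly by eclipsing torsions around C3-C4 and C1-C6. Only those bonds bear hydrogens on both ends, and carbon-nitrogen bonds twist more easily, so the forecaster judged the torsional penalty somewhat lower than in an all-carbon ring. N5 seemed almost flat, tied by conjugation to the electron-poor, amidine-like carbon C2, and that end of the ring looked tolerant of distortion, though the forecaster saw the benzimidazole resisting any twist about N5-C2 and saw strain building against its edge. N7 was pictured as staying pyramidal, with its quinolone ring standing roughly perpendicular and little conjugation. Passing the barrier, the forecaster reasoned, swung that group toward a more crowded position, the methyl pressing on the hydrogens of C1 and C4, and this penalty offset the savings. The acid, cyclopropyl and carbonyl groups were dismissed as too remote to matter. The forecast settled on a barrier about that of an ordinary chair.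

Now I open the calculation. A chair lies at the start and a twist-boat at the end. I follow the quinolone end along the path. In the chair the sum of the three bond angles at N7 is about 360°, at the transition state 360°, in the twist-boat about 350°. The guess that N7 stays pyramidal did not hold, as it comes out flat in the chair and at the transition state. The benzimidazole gets my next look. The tilt about N5-C2, counted from flat, measures about 30° in the transition structure. Then I turn to the energies. Gas-phase electronic energy is meant, measured from the starting minimum. I read off a barrier of 5.6 kcal/mol. The barrier belongs to one initial conformer. The guess for the barrier, 10.5 kcal/mol, ended up 4.9 kcal/mol too high. The end minus the start is 0.6 kcal/mol, too little to call one the lower. The potential approximates ωB97M-V with def2-TZVPD. I mark the edge of this work. Other ways out of this chair, and the other chair, were not computed.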